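What sits on the reacting atoms, as drawn: `c1(C)nc(COc2ccc(c(Br)c2)C(=O)[C:6](C)=[CH2:9])on1.[CH:3]1CCCCC1>>[CH:3]1([CH2:9][C:6](C(=O)c2ccc(OCc3onc(n3)C)cc2Br)C)CCCCC1`. C9 is the bare methylene end of the alkene. C6 carries a methyl group and the carbonyl group, and the carbonyl carbon is attached to an aryl ring with a bromine ortho to it. C3 is the radical carbon of the cyclohexyl ring, with two ring methylenes next to it.

The drawing shows an addition of a carbon radical to the unsubstituted end of an alkene that bears a carbonyl group. C9-C3 forms, and C9-C6 falls to a single bond. In the product the radical centre is C6.

The forecaster reasoned that the carbonyl group should lower the acceptor orbital of the alkene and that charge should flow from the radical into it. It argued that the ortho bromine should twist the ring out of the carbonyl plane and so leave the carbonyl free to activate the alkene. The forecaster judged that the methylene end should be easy to reach. The forecaster reasoned that a strongly exothermic step should have an early transition state with a long C9-C3. It thought that the purely electronic barrier should be small. It reasoned that tightening the two partners into the transition state should cost free energy through lost soft modes, and that their weak binding should add to the barrier.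

The origin of both geometries and energies is a neural network potential named OrbMol v2. For this step, the zero is the complex of both partners, in gas-phase free energy (298 K and 1 atm, Grimme's treatment of low modes).

Now the geometry. The saddle point shows C9-C3 at 2.40 Å in the transition structure. The guess of 2.30 Å for C9-C3 was 0.10 Å too short. For the alkene carbons, the computation shows C9-C6 of length 1.33 Å at the start of the path, C9-C6 at 1.35 Å at the transition state and C9-C6 at 1.49 Å at the product end. The new bond shows C9-C3 at 1.55 Å at the path's product end.

Next, the height: this step has a 3.8 kcal/mol barrier. The blind forecast of 8.5 kcal/mol for the barrier came out 4.7 kcal/mol too high. Last, the step carries a reaction energy of -27.5 kcal/mol from the first minimum to the last. The barrier counts from one conformer and arrangement of the partners, and a lower one may exist. The potential approximates ωB97M-V/def2-TZVPD.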